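Notes on one step. The forecaster saw the two structures, the bonds that change, the level, the medium and the question put to it. It saw no number of the calculation: no energy, no length, no bond order.

The step as drawn: `C=CC[N:5]=[N+:8]=[N-:9].c1coc([C:6]#[CH:2])c1>>C=CC[n:5]1[n:8][n:9][cH:2][c:6]1-c1ccco1`.

As drawn, from left to right, this step is a 1,3-dipolar cycloaddition of an azide to an alkyne.

Partner A is `C=CC[N:5]=[N+:8]=[N-:9]`, which bears N5, N8 and N9, and partner B is `[CH:2]#[C:6]c1ccco1`, which bears C2 and C6.

Reading the drawing: partner A is a chain of three nitrogens, with a positive formal charge on N8 and a negative one on N9, and N5 carries the allyl group. In partner B, C6 and C2 are joined by a triple bond. C6 carries the furan ring and C2 carries the hydrogen. N5-C6 and N9-C2 are the two new bonds, so a five-membered ring closes from N5, N8, N9, C2 and C6. The double bond of the allyl group stands unchanged on both sides.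

The forecaster reasoned toward three things: the barrier, the two forming lengths and the position of the transition state.

Barrier. The forecaster reasoned that neither partner is strongly activated, so no help should come from that side. It expected the barrier to come from the bending of the azide and the distortion of the alkyne. It reasoned that the entropy lost in forming the ordered cyclic geometry should also add to the free-energy barrier above the complex.

Lengths. The forecaster mistook N9 for the most nucleophilic site of partner A, which in an azide is the substituted nitrogen, here N5. The forecaster thought the furan ring would feed electrons into the alkyne and, mistakenly, that this would make C6 the more electron-rich end, whereas such donation enriches the far carbon, C2. It expected C2 to be the more accessible and, on that mistaken premise, slightly more electrophilic end. N9-C2 should then be the shorter of the two forming bonds at the transition state, and N5-C6 should be the longer. Both should still be long.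

Position. The forecaster reasoned that the strongly exergonic formation of the product ring should place the transition state early. It expected long partial bonds and an azide and alkyne still largely intact.

Now the calculation. The saddle point it locates has a single imaginary frequency of 458i cm-1.

Start at the end of the ring that carries both substituents. The optimised structure has N5-C6 at 2.22 Å at the transition state. The forecast of 2.30 Å for N5-C6 turned out 0.08 Å too long, which counts as a hit.

At the other end stands N9-C2 at 2.14 Å. The forecast of 2.15 Å for N9-C2 turned out 0.01 Å too long, which counts as a hit.

Side by side, N5-C6 at the transition state, 2.22 Å, is longer than N9-C2, 2.14 Å. For scale, the path ends with N5-C6 at 1.37 Å at the product end of the path and N9-C2 at 1.36 Å.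

Next, how far the bonds have come. Bond orders are Wiberg bond orders in the IAO basis and charges are IAO charges, at B3LYP-D3(BJ)/def2-SVP. The forming bonds carry an N5-C6 bond order of 0.26 at the transition state and an N9-C2 bond order of 0.32. Inside the partners the same structure has an N5-N8 bond order of 1.46, an N8-N9 bond order of 2.12 and a C6-C2 bond order of 2.46. N5-C6 has covered 21% of the way to its product bond order, and N9-C2 has covered 23% of the way to its product bond order. On average the two forming bonds stand at 22% of their change in bond order, with a synchronicity of 0.95 at the transition state. Along the path the bonds change in one stage. The blind forecast that the transition state would be early holds: the transition state is early.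

What about charge passing between the two molecules? Partner A has given up 0.03 e of charge at the transition state, and partner B has taken up 0.03 e of charge at the transition state.

Now the energies. The level is ωB97M-V/def2-TZVP//B3LYP-D3(BJ)/def2-SVP in the gas phase, the energies are given in free energy (harmonic, 1 M) and a barrier is counted from the complex of the two partners, unless something else is named.

Which orbital pair stands closer? The gap from the HOMO of partner B to the LUMO of partner A at B3LYP-D3(BJ)/def2-SVP, 5.3 eV, is smaller than the gap from the HOMO of partner A to the LUMO of partner B at B3LYP-D3(BJ)/def2-SVP, 6.2 eV.

Then the cost of reaching the saddle point shape. Partner A pays 20.0 kcal/mol of electronic energy to distort partner A into its transition-state shape at B3LYP-D3(BJ)/def2-SVP in the gas phase. Partner B pays 8.7 kcal/mol of electronic energy to distort partner B into its transition-state shape at B3LYP-D3(BJ)/def2-SVP in the gas phase. Against these stands an electronic interaction energy of -15.2 kcal/mol between the two distorted partners at the transition state at B3LYP-D3(BJ)/def2-SVP in the gas phase. The 20.0 kcal/mol of electronic energy to distort partner A, the 8.7 kcal/mol of electronic energy to distort partner B and the electronic interaction energy of -15.2 kcal/mol between them add up to the barrier of 13.5 kcal/mol in electronic energy above the separated molecules at B3LYP-D3(BJ)/def2-SVP in the gas phase.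

The step as a whole shows a reaction energy of -63.9 kcal/mol in free energy (harmonic, 1 M) between the minima at the two ends of the path at ωB97M-V/def2-TZVP//B3LYP-D3(BJ)/def2-SVP in the gas phase.

What remains is a barrier that comes to 24.8 kcal/mol in free energy (harmonic, 1 M) above the complex of the two partners at ωB97M-V/def2-TZVP//B3LYP-D3(BJ)/def2-SVP in the gas phase. The blind forecast of 26.0 kcal/mol for the barrier in free energy (harmonic, 1 M) above the complex of the two partners at ωB97M-V/def2-TZVP//B3LYP-D3(BJ)/def2-SVP in the gas phase turned out 1.2 kcal/mol too high, which counts as a hit.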